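The bonds to be made in `COC(=O)c1cccc([C:2]#[N+:7][S-:6])c1.Cl[C:9]#[CH:8]>>COC(=O)c1cccc(-[c:2]2[n:7][s:6][cH:8][c:9]2Cl)c1` are two: C2-C9 forms between the carbon end of the sulfur-bearing molecule and the chlorine-bearing carbon of its partner, and S6-C8 forms between the sulfur end and the partner's hydrogen-bearing carbon. The sulfur-bearing molecule contains a three-atom chain of C2, N7 and S6, drawn with a triple bond from C2 to N7, a formal positive charge on N7 and a formal negative charge on S6. C2 is attached to a benzene ring, and a methyl ester group stands on that ring, meta to the ring carbon that carries C2. The partner is chloroethyne, in which a triple bond joins C9, bearing chlorine, to C8, bearing hydrogen. As the two new bonds form, the drawing gives C2-N7 and C9-C8 up as triple bonds, and each becomes a bond of the new ring. The product contains a new five-membered ring made of one nitrogen, one sulfur and three carbons. In this ring C2 bears the aryl group, C9 the chlorine and C8 the hydrogen, while N7 and S6 are formally neutral. This reaction's class has a card (a summary in numbers, counted over reactions of one class), which rests on 37 reactions of our own computing; each is, as drawn, a 1,3-dipolar cycloaddition of a nitrile sulfide to an alkyne; they all pair a nitrile sulfide with a terminal alkyne; where a reaction has more than one path, the card counts the one that bonds the substituted carbon of the alkyne to the carbon end of the dipole. The setting: electronic energy, ωB97M-V/def2-TZVP//B3LYP-D3(BJ)/def2-SVP, the gas phase; a barrier is measured from the separated molecules. With 11.8 kcal/mol as their median, eight of ten of the card's barriers fall between 10.7 kcal/mol and 12.5 kcal/mol. Tried on its own members, each left out in turn, the median of the others misses the calculated barrier by 0.6 kcal/mol on the mean; 100% of these estimates lie within two kcal/mol. The estimate for this reaction is 11.8 kcal/mol: the median of the members beside it. Calculated, this reaction's barrier is 12.0 kcal/mol. Of the card's barriers eight in ten fill a range, and this one lies inside it. The estimate is 0.2 kcal/mol too low; this miss is smaller than the card's mean error, 0.6 kcal/mol. At the saddle point, C2-C9 spans 2.38 Å to 2.40 Å over the card's middle eight tenths, is estimated at 2.38 Å and calculated at 2.38 Å; S6-C8 spans 2.66 Å to 2.68 Å over the card's middle eight tenths, is estimated at 2.67 Å and calculated at 2.67 Å.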